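In `C[CH:1]=[O:7].C[CH:6]([NH2:4])[CH2:9]N>>[H]/[N:4]=[CH:6]\C.C[CH:1]([OH:7])[CH2:9]N`, a methyl group and a hydrogen sit on the carbonyl carbon C1 of acetaldehyde, while C6 of the diamine bears a methyl group, a hydrogen and the amino nitrogen N4, and its neighbour C9 is a methylene carbon bearing the second amino group. The bonds that change in this step: a carbon-carbon bond forms, a hydrogen-oxygen bond forms, a carbon-carbon bond breaks, a hydrogen-nitrogen bond breaks, a carbon-nitrogen single bond becomes a double bond and a carbon-oxygen double bond becomes a single bond; the members of its class, steps that start from two molecules, drawn from a public data set and recomputed here, share this pattern. The sorting looks at the changing bonds and at which of them share an atom, at nothing beyond in the molecules; the members hold up to 10 non-hydrogen atoms. The aldehyde contributes its carbonyl group, with C1 doubly bonded to O7. The diamine contributes a chain of four atoms: C9 joined to C6, C6 joined to N4, and N4 joined to H4. C9-C6 breaks and C1-C9 forms, joining the carbon that bears the second amino group to the former carbonyl carbon. H4-N4 breaks and O7-H4 forms, placing H4 on the carbonyl oxygen. C1-O7 drops to a single bond, and C6-N4 rises to a double bond. At the saddle point the reacting atoms C1, O7, H4, N4, C6 and C9 form a ring of six atoms. Two molecules result: the imine `[H]/[N:4]=[CH:6]\C`, whose C6 bears a methyl group and a hydrogen and whose N4 bears one hydrogen, and the amino alcohol `C[CH:1]([OH:7])[CH2:9]N`, whose C1 now bears a methyl group, a hydrogen, the hydroxyl oxygen O7 and the new carbon neighbour C9. In this class two molecules meet at the saddle point; level, geometries and harmonic frequencies: B3LYP-D3(BJ)/def2-SVP; ideal gases, 298.15 K, 1 atm each; barriers count from the separated molecules. The Gibbs free energy of activation is the electronic barrier plus the changes in zero-point energy and thermal enthalpy, plus the entropy term, which is minus the temperature times the change in entropy. A correction of +11.2 kcal/mol leads from this step's barrier of 59.5 kcal/mol in electronic energy to 70.7 kcal/mol in free energy. At the saddle point the two partners travel and tumble as one body; the free motion that is lost shows in the entropy term, +12.6 kcal/mol by itself. The class is counted over 92 steps: their median correction is +11.3 kcal/mol, and four in five of them fall between +9.6 kcal/mol and +12.6 kcal/mol; the step told here lies inside that range. Adding 11.3 kcal/mol to the electronic barrier of each of these steps gave the one in free energy to within 1.7 kcal/mol in at least four cases in five: the margin to keep. The rule's answer for this step is 70.8 kcal/mol, the calculated barrier 70.7 kcal/mol; they part by 0.1 kcal/mol: inside the margin. This step's electronic barrier is better taken from ωB97M-V/def2-TZVP, which on the same geometries gives 69.6 kcal/mol.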